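Two bonds have to be made between `N#C[C:9]#[N+:8][O-:3]` and `N#C/[CH:1]=[CH:5]/Cl`: C9-C5 forms and O3-C1 forms. No bond has to be given up entirely. In the drawn structures the C9-N8 triple bond drops to a double bond, and C5-C1 drops to a single bond. N8 carries a formal positive charge and O3 a formal negative charge in the reactant, and both charges are absent in `N#C[C:9]1=[N:8][O:3][C@@H:1](C#N)[C@@H:5]1Cl`. C9 bears a cyano group, C1 bears a second cyano group, and C5 bears the chlorine atom. The product is a ring that runs C9, N8, O3, C1, C5 and back to C9.

At the saddle point the reacting atoms form a ring of five atoms. The saddle point and the minima on both sides were optimised at B3LYP-D3(BJ)/def2-SVP, and each of the other levels is a single point on those geometries. How high is the barrier for this step, and by how much does the number differ when another level evaluates the same structures? An energy needs a convention: the level is B3LYP-D3(BJ)/def2-SVP in the gas phase and the energies are given in electronic energy, unless something else is named; a barrier is counted from the separated molecules.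

The shifts are taken from the level of the geometry, beginning with the level that keeps its name apart from the basis set. For this saddle point, going from B3LYP-D3(BJ)/def2-SVP to B3LYP-D3(BJ)/6-31G(d)//B3LYP-D3(BJ)/def2-SVP, in electronic energy in the gas phase, lowers the barrier, counted from the separated molecules, by 1.8 kcal/mol. The remaining level differs in both parts of its name, and going from B3LYP-D3(BJ)/def2-SVP to M06-2X/6-311+G(d,p)//B3LYP-D3(BJ)/def2-SVP, in electronic energy in the gas phase, raises the barrier, counted from the separated molecules, by 4.8 kcal/mol.

The barriers themselves come next, in that order of levels. The geometry's own level yields a barrier of 13.6 kcal/mol in electronic energy above the separated molecules at B3LYP-D3(BJ)/def2-SVP in the gas phase. The single point that comes next returns a barrier of 11.8 kcal/mol in electronic energy above the separated molecules at B3LYP-D3(BJ)/6-31G(d)//B3LYP-D3(BJ)/def2-SVP in the gas phase. The third evaluation assigns the step a barrier of 18.4 kcal/mol in electronic energy above the separated molecules at M06-2X/6-311+G(d,p)//B3LYP-D3(BJ)/def2-SVP in the gas phase.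

What does the closing of the two bonds release at each level? The calculation finds a reaction energy of -31.2 kcal/mol in electronic energy between the separate, relaxed molecules of the two sides at B3LYP-D3(BJ)/def2-SVP in the gas phase. Next comes a reaction energy of -35.3 kcal/mol in electronic energy between the separate, relaxed molecules of the two sides at B3LYP-D3(BJ)/6-31G(d)//B3LYP-D3(BJ)/def2-SVP in the gas phase. The remaining single point has a reaction energy of -40.0 kcal/mol in electronic energy between the separate, relaxed molecules of the two sides at M06-2X/6-311+G(d,p)//B3LYP-D3(BJ)/def2-SVP in the gas phase.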